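Start with the drawing and ask what you find on the reacting atoms: `C[Si](C)(C)C[C@@H:9]1[CH2:6][N:5](C)[C:7]1=O>>C[N:5]=[C:7]=O.C[Si](C)(C)C[CH:9]=[CH2:6]`. As drawn, from left to right, this step is a [2+2] cycloreversion of a beta-lactam to an alkene and an isocyanate. What do you see in the reactant? A four-membered ring of C9, C6, N5 and C7. C7 is the carbonyl carbon, joined to N5 and to C9, with its oxygen drawn by a double bond. N5 carries a methyl group. C6 is a methylene standing between N5 and C9. C9 is the stereocentre: it bears one hydrogen and a methylene that carries the trimethylsilyl group, and the silicon stands one atom away from C9. Which bonds change? Two bonds break, C9-C7 and C6-N5, and the ring opens into two molecules. What is new in them? N5-C7 rises to a double bond, and C7 is now the middle carbon of the isocyanate. C9-C6 rises to a double bond, and C6 is now the methylene end of the alkene, with the silylmethyl group on C9. Barriers from the reactant at its lowest located minimum, in electronic energy, in the gas phase, on geometries optimised at B3LYP-D3(BJ)/def2-SVP. Between B3LYP/def2-SVP and B3LYP-D3(BJ)/def2-SVP this step's barrier moves by +0.5 kcal/mol: from 59.5 kcal/mol to 60.0 kcal/mol. For that change the class's median is 0.0 kcal/mol over 43 steps computed alike; eight of ten lie between -0.4 kcal/mol and +0.3 kcal/mol; this step lies over the upper end of that span. In the median the class hardly moves, by 0.0 kcal/mol: what matters is the allowance; take the barrier at B3LYP/def2-SVP of a next step computed alike and add the median of its class; the barrier at B3LYP-D3(BJ)/def2-SVP should lie within 0.4 kcal/mol of that: of the steps counted, eight of ten or more bear that out. If nothing is added, this step's barrier at B3LYP/def2-SVP is 0.5 kcal/mol off the one at B3LYP-D3(BJ)/def2-SVP; the sum with the median, 59.5 kcal/mol, is 0.5 kcal/mol off, outside the allowance. This step is itself among the 43 steps counted.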